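Start with what sits on the reacting atoms in `Clc1ccccc1[N:5]=[N+:3]=[N-:2].C=CC(=O)[CH:7]=[CH2:1]>>C=CC(=O)[C@@H:7]1[N:2]=[N:3][N:5](c2ccccc2Cl)[CH2:1]1`. On the azide, N5 carries the aromatic ring, N3 is the middle nitrogen and N2 is the free end. The chlorine sits on the ring carbon next to the one that bears N5. On the ketone, C7 carries the carbonyl group and C1 is the bare terminal carbon, while the second vinyl group on the far side of the carbonyl stays untouched. N5-C1 forms, N2-C7 forms, and the product holds a ring of five atoms. C1-C7 drops to a single bond, and so does N5-N3.

The step drawn here, read from left to right, is a 1,3-dipolar cycloaddition of an azide to an alkene.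

The transition state is the s-cis one, with the oxygen of the carbonyl group on C7 on the same side of its bond to C7 as the double bond C1-C7. The forecaster expected no large penalty from that arrangement. The forecaster reasoned that the carbonyl group would pull electron density from the reacting double bond and bring the barrier down from that of a plain alkene. The forecaster reasoned that the step would be clearly downhill, since two pi bonds would give way to two sigma bonds in a ring.

How high is the climb, then, and what does a figure for it mean to someone planning this reaction? The level is ωB97M-V/def2-TZVP//B3LYP-D3(BJ)/def2-SVP in the gas phase, the energies are given in electronic energy and a barrier is counted from the separated molecules, unless something else is named. The calculation gives a barrier that comes to 12.8 kcal/mol in electronic energy above the separated molecules at ωB97M-V/def2-TZVP//B3LYP-D3(BJ)/def2-SVP in the gas phase. The blind forecast of 17.5 kcal/mol for the barrier in electronic energy above the separated molecules at ωB97M-V/def2-TZVP//B3LYP-D3(BJ)/def2-SVP in the gas phase was 4.7 kcal/mol too high.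

That same saddle point can be quoted in other currencies. With zero-point energy counted, the figure becomes a barrier that comes to 14.0 kcal/mol in electronic energy with zero-point energy above the separated molecules at ωB97M-V/def2-TZVP//B3LYP-D3(BJ)/def2-SVP in the gas phase. Enthalpy is the next stop, and going from electronic energy to enthalpy at B3LYP-D3(BJ)/def2-SVP in the gas phase moves the barrier, counted from the separated molecules, by 0.6 kcal/mol: the two values count as about the same. Free energy comes next, with a barrier that comes to 26.7 kcal/mol in free energy (harmonic, 1 atm) above the separated molecules at ωB97M-V/def2-TZVP//B3LYP-D3(BJ)/def2-SVP in the gas phase. Going from electronic energy to free energy (harmonic, 1 atm) at B3LYP-D3(BJ)/def2-SVP in the gas phase raises the barrier, counted from the separated molecules, by 13.9 kcal/mol. Handling the low modes after Grimme gives a barrier that comes to 27.7 kcal/mol in free energy (low modes after Grimme, 1 atm) above the separated molecules at ωB97M-V/def2-TZVP//B3LYP-D3(BJ)/def2-SVP in the gas phase.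

The standard state says at what amount of each molecule a free energy is quoted, and for dissolved molecules that means a fixed concentration in place of a fixed gas pressure. On that footing the harmonic treatment has a barrier that comes to 24.8 kcal/mol in free energy (harmonic, 1 M) above the separated molecules at ωB97M-V/def2-TZVP//B3LYP-D3(BJ)/def2-SVP in the gas phase. The low-mode treatment arrives at a barrier that comes to 25.8 kcal/mol in free energy (low modes after Grimme, 1 M) above the separated molecules at ωB97M-V/def2-TZVP//B3LYP-D3(BJ)/def2-SVP in the gas phase.

Now for where the step leads. The path ends with a reaction energy of -24.1 kcal/mol in electronic energy between the minima at the two ends of the path at ωB97M-V/def2-TZVP//B3LYP-D3(BJ)/def2-SVP in the gas phase. The geometry level has a reaction energy of -17.1 kcal/mol in electronic energy between the minima at the two ends of the path at B3LYP-D3(BJ)/def2-SVP in the gas phase. The separated molecules give a reaction energy of -31.5 kcal/mol in electronic energy between the separate, relaxed molecules of the two sides at ωB97M-V/def2-TZVP//B3LYP-D3(BJ)/def2-SVP in the gas phase. The blind forecast of -25.0 kcal/mol for the reaction energy in electronic energy between the separate, relaxed molecules of the two sides at ωB97M-V/def2-TZVP//B3LYP-D3(BJ)/def2-SVP in the gas phase was 6.5 kcal/mol too high.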